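Trace the path of the step `CN1[CH2:8][C:7](c2ccc(C#N)cc2)=[C:4](C)[CH2:9]1>>Cn1[cH:8][c:7](-c2ccc(C#N)cc2)[c:4](C)[cH:9]1.[H][H]` from the reactant end to the product end, and say how high the barrier is and where the transition state lies.

In `C[C:4]1=[C:7](c2ccc(C#N)cc2)[CH2:8]N(C)[CH2:9]1` the ring nitrogen carries a methyl group and is bonded to C8 and C9. C8 bears H8 and C9 bears H9, and each of these two carbons also carries a second hydrogen. C8 is joined to C7, which carries the cyanophenyl group. C9 is joined to C4, which carries a methyl group, and C7 and C4 share the ring double bond. As drawn, H8-C8 and C9-H9 break and H8-H9 forms, leaving `Cc1cn(C)cc1-c1ccc(C#N)cc1` and `[H][H]`. As drawn, from left to right, this step is a loss of dihydrogen from a five-membered ring (a 1,4-elimination across the ring).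

The forecaster reasoned that nothing in the structures pointed to an intermediate and that the path would run in one stage through one transition state. The forecaster argued that the two carbon-hydrogen bonds would have to be stretched a long way before the new bond between the hydrogens could form. The transition state should then be late, with C9-H9 changing before H8-H9. The stretching of those two bonds was expected to fix the height of the barrier.

Unless something else is named, an energy here is an electronic energy at B3LYP-D3(BJ)/def2-SVP in the gas phase, and a barrier is counted from the minimum at the reactant end of the path. Bond orders are Wiberg bond orders in the IAO basis and charges are IAO charges.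

The atoms to watch along the path are H8 and H9, each with its carbon, C8 or C9. In the calculation, 5% into the stretch of the path in which the bonds change, the electronic energy at B3LYP-D3(BJ)/def2-SVP in the gas phase stands at 21.4 kcal/mol above the minimum at the reactant end of the path; H8-H9 is 1.66 Å long (bond order 0.05), H8-C8 is 1.19 Å long (0.85), C9-H9 is 1.21 Å long (0.84).

How many stages does the path have? The blind forecast that the path would run in one stage holds: the path has a single stage.

Where does the transition state lie? The transition state comes at 36% of the stretch of the path in which the bonds change. The blind forecast that the transition state would be late does not hold: judged by how far the bond changes have come, the transition state is central.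

What do H8-H9, H8-C8 and C9-H9 look like at that saddle point? 36% into the stretch of the path in which the bonds change, the electronic energy at B3LYP-D3(BJ)/def2-SVP in the gas phase stands at 45.4 kcal/mol above the minimum at the reactant end of the path; H8-H9 is 1.11 Å long (bond order 0.40), H8-C8 is 1.49 Å long (0.49), C9-H9 is 1.52 Å long (0.47). At this geometry, C9-H9 and H8-C8 are about equally far along at the transition state.

Do the bonds change together or one after the other? Along the path C9-H9 and H8-C8 change together. The blind forecast that C9-H9 would change before H8-H9 along the path does not hold: along the path C9-H9 and H8-H9 change together.

How high is the barrier? The calculation gives a barrier in electronic energy above the minimum at the reactant end of the path at B3LYP-D3(BJ)/def2-SVP in the gas phase that comes to 45.4 kcal/mol. Next to it stands a barrier in electronic energy above the minimum at the reactant end of the path at ωB97M-V/def2-TZVP//B3LYP-D3(BJ)/def2-SVP in the gas phase that comes to 47.9 kcal/mol. The blind forecast of 55.0 kcal/mol for the barrier in electronic energy above the minimum at the reactant end of the path at B3LYP-D3(BJ)/def2-SVP in the gas phase was 9.6 kcal/mol too high.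

The bond to look at next is H8-H9, with C8 and C9 beside it. 99% into the stretch of the path in which the bonds change, the electronic energy at B3LYP-D3(BJ)/def2-SVP in the gas phase stands at 15.1 kcal/mol above the minimum at the reactant end of the path; H8-H9 is 0.77 Å long (bond order 0.93), H8-C8 is 2.14 Å long (0.04), C9-H9 is 2.15 Å long (0.04).

At 99% of that stretch the path is not yet at its end: the energy there lies 11.3 kcal/mol above the minimum at the product end of the path. The step has a reaction energy of 3.8 kcal/mol in electronic energy between the minima at the two ends of the path at B3LYP-D3(BJ)/def2-SVP in the gas phase.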